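Notes on this ring closure, written so I can rebuild it later. The first molecule is `CC[C:9]#[N+:2][CH2-:1]`: C1 is a bare methylene end with the formal minus charge, N2 holds the formal plus, and C9 is the nitrile carbon with an ethyl group on it. The second is `CCC/[CH:5]=[CH:7]\C`, a cis alkene: C5 carries a propyl group and C7 a methyl group. Each molecule has two unlike ends, so two pairings are possible.

Path 1 joins C9 to C7 and C1 to C5. Path 2 joins C9 to C5 and C1 to C7, drawn out as `CC[C:9]#[N+:2][CH2-:1].CCC/[CH:5]=[CH:7]\C>>CCC[C@H:5]1[C:9](CC)=[N:2][CH2:1][C@H:7]1C`. On either path two bonds form, N2-C9 drops from a triple to a double bond, and C5-C7 drops to a single bond. The products, `CCC[C@H]1C(CC)=NC[C@H]1C` and `CCC[C@@H]1CN=C(CC)[C@@H]1C`, are five-membered rings with one nitrogen in the ring. On path 1 the ethyl-bearing carbon ends up next to the methyl-bearing carbon, and the bare methylene next to the propyl-bearing one. On path 2 those neighbours swap.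

The forecaster reasoned that the size of the alkyl groups would settle the matter. It reasoned that a group facing the ethyl-bearing C9 would cost more than one facing the bare C1. Putting the propyl group against C9 should then push the barrier up a little beyond what the methyl group there would give. The forecaster expected that path 1 would have the lower barrier.

Unless something else is named, barriers are counted from the separated molecules and given in electronic energy, in the gas phase, at ωB97M-V/def2-TZVP//B3LYP-D3(BJ)/def2-SVP. The blind forecast that path 1 would have the lower barrier does not hold: the barrier in electronic energy above the separated molecules at ωB97M-V/def2-TZVP//B3LYP-D3(BJ)/def2-SVP in the gas phase on path 2, 8.5 kcal/mol, and that on path 1, 8.6 kcal/mol, are about the same.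

Now the geometry, path 2 to begin with: C9-C5 at the transition state of path 2, 2.41 Å, is shorter than C1-C7, 2.51 Å. For any talk of progress along a bond, the bond orders are of Wiberg's kind, in the IAO basis, at B3LYP-D3(BJ)/def2-SVP. At the transition state of path 2, C9-C5 and C1-C7 are about equally far along.

Path 1 pairs the atoms the other way round, and there C9-C7 at the transition state of path 1, 2.40 Å, is shorter than C1-C5, 2.54 Å. Its two new bonds read like this: at the transition state of path 1, C9-C7 and C1-C5 are about equally far along.

Where do the two transition states sit along their paths? The transition state is early in both paths. Setting the two structures side by side, the two paths are about the same in the mean share of their change in bond order that the two forming bonds have made and the synchronicity, all at the transition state.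

Back to the energies, with both barriers next to each other: the barrier in electronic energy above the separated molecules at ωB97M-V/def2-TZVP//B3LYP-D3(BJ)/def2-SVP in the gas phase of path 1 and that of path 2 lie 0.1 kcal/mol apart, which counts as about the same. Path 2 and path 1 lie too close to name a winner.

A second pair of barriers is worth keeping in these notes: the barrier in electronic energy above the separated molecules at B3LYP-D3(BJ)/def2-SVP in the gas phase on path 2, 5.8 kcal/mol, and that on path 1, 6.0 kcal/mol, are about the same.

Last come the two rings themselves: the reaction energy in electronic energy between the separate, relaxed molecules of the two sides at ωB97M-V/def2-TZVP//B3LYP-D3(BJ)/def2-SVP in the gas phase on path 2, -77.5 kcal/mol, and that on path 1, -76.8 kcal/mol, are about the same.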